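The silicon atom in `COc1ccccc1[SiH2:4][CH2:2]/[CH:7]=[CH:6]/C`, Si4, carries two hydrogens, a benzene ring with a methoxy group on the ring carbon next to the one bonded to silicon, and the methylene carbon C2. C2 bears two hydrogens and is joined to C7, a carbon with one hydrogen. C7 is double-bonded to C6, which bears one hydrogen and a methyl group, and the double bond is drawn trans, with C2 and the methyl group on opposite sides of it. In the reaction, silicon moves from one end of the three-carbon chain C2, C7, C6 to the other: Si4-C2 breaks, Si4-C6 forms, C2-C7 rises to a double bond and C7-C6 drops to a single bond. In the product, `COc1ccccc1[SiH2:4][C@@H:6](C)[CH:7]=[CH2:2]`, C6 now bears silicon beside its methyl group and its hydrogen, and is a stereocentre with one configuration drawn. C2 is now a bare methylene end with two hydrogens.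

33 reactions that we have computed ourselves make up a card (a summary in numbers, counted over reactions of one class) of this reaction's class: each is, as drawn, a 1,3-silyl shift of an allylsilane; all of them start from an (E)- or (Z)-3-substituted allylsilane with three hydrogens on silicon, an (E)-3-substituted allyldimethylsilane, or an (E)-crotylsilane with two hydrogens and an aryl or tert-butyl group on silicon. All energies here are electronic, at ωB97M-V/def2-TZVP//B3LYP-D3(BJ)/def2-SVP in the gas phase, and a barrier is measured from the minimum at the reactant end of the path. From 45.4 kcal/mol to 49.9 kcal/mol run the middle eight tenths of the card's barriers; the median of all is 47.1 kcal/mol. On its own members, one left out at a time, the card's estimate errs by 1.8 kcal/mol on the mean and stays within two kcal/mol for 76% of them. The card's estimate for this reaction, made without it, comes to 47.0 kcal/mol. This reaction's calculated barrier is 48.5 kcal/mol. Among the card's barriers this one lies inside the span that holds eight of ten. The estimate came out 1.5 kcal/mol too low, a miss about as large as the card's mean error of 1.8 kcal/mol. At the saddle point, eight of ten of the card's reactions show Si4-C6 at 2.29 Å to 2.40 Å; estimate 2.36 Å, calculation 2.32 Å; eight of ten of the card's reactions show Si4-C2 at 2.33 Å to 2.49 Å; estimate 2.39 Å, calculation 2.33 Å.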